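What can be read off the drawing before any number is asked for? The reactant is `C[NH:3][O:1][CH:5](C)C`. N3 carries a hydrogen and a methyl group and is bonded to O1. O1 is bonded to C5, and C5 carries a hydrogen and two methyl groups. In the second labelling, `C[CH:5]([O:1][NH:3][CH3:9])[CH3:6]`, one of those methyl carbons is C6, the methyl carbon on nitrogen is C9, and H9 is one of the hydrogens on C9.

Which bonds does each channel touch? In channel 2, `C[NH:3][O:1][CH:5](C)C>>C[N@@H+:3]([O-:1])[CH:5](C)C`, C5-O1 breaks and C5-N3 forms, and the three reacting atoms make a ring of three at the transition state. The product `CC(C)[N@@H+](C)[O-]` is one molecule, drawn with a positive formal charge on nitrogen and a negative one on oxygen. In channel 1, `C[CH:5]([O:1][NH:3][CH3:9])[CH3:6]>>C[CH:5]=[O:1].[NH:3]=[CH2:9].[CH4:6]`, N3-O1 breaks, C5-C6 breaks and C9-H9 breaks, while C6-H9 forms. C5-O1 rises to a double bond and C9-N3 rises to a double bond. The reacting atoms make a ring of six at the transition state, and the product side holds three molecules: `CC=O`, `C=N` and `C`.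

What would one say from the structures alone? The forecaster reasoned that channel 2 asks for only one bond broken and one made among atoms that sit next to one another. It thought that a secondary carbon should be a good migrating group, and that the nitrogen-oxygen linkage would survive the shift. For channel 1 the forecaster argued that a methyl group would have to reach a hydrogen on the other side of the nitrogen. It expected a carbon-carbon bond to a saturated carbon to break with no stabilising partner, and it expected the cyclic hydrogen transfer to be poorly aligned. The forecaster expected that channel 2 would have the lower barrier by a wide gap.

An energy is now needed, and its convention has to be known beforehand: what follows is electronic energy at B3LYP-D3/TZVP in the gas phase wherever nothing else is named, with each barrier counted from the reactant as the data set optimised it on its own. The energies are the RGD1 data set's own, at B3LYP-D3/TZVP; the set assigned each saddle point to its reaction with a trained classifier and reports no path followed from any of them at a DFT level; bond orders and charges are ours, at B3LYP-D3(BJ)/def2-SVP on the data set's geometries. On the ranking of the two barriers, the blind forecast that channel 2 would have the lower barrier holds: the barrier in electronic energy at B3LYP-D3/TZVP in the gas phase (above the reactant as the data set optimised it on its own) on channel 1, 78.3 kcal/mol, is higher than that on channel 2, 72.4 kcal/mol. In the calculation, channel 2 has the lower barrier of the two channels told here, and the barrier in electronic energy at B3LYP-D3/TZVP in the gas phase (above the reactant as the data set optimised it on its own) of channel 2 lies 5.9 kcal/mol below that of channel 1. As for the size of that gap, the blind forecast of 30.0 kcal/mol for the gap by which channel 2 would lie below the other, both barriers taken in electronic energy at B3LYP-D3/TZVP in the gas phase (above the reactant as the data set optimised it on its own), came out 24.1 kcal/mol too large.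

How do the two product sides stand? Here the reaction energy in electronic energy at B3LYP-D3/TZVP in the gas phase (between the molecules of the two sides, each as the data set optimised it on its own) on channel 1, -8.4 kcal/mol, is lower than that on channel 2, 13.7 kcal/mol.

What sets the two saddle points apart? That question needs a measure of how far a bond has changed: bond orders are Wiberg bond orders in the IAO basis and charges are IAO charges, at B3LYP-D3(BJ)/def2-SVP on the data set's geometries. In the ring of three, C5-O1 stands at 70% of its change in bond order at the transition state of channel 2, and C5-N3 stands at 46% of its change in bond order. The comparison of the two is plain: at the transition state of channel 2, C5-O1 is further along than C5-N3. Where does the charge sit there? The calculation finds a charge of -0.61 e on O1 at the transition state of channel 2, a charge of 0.16 e on C5 and a charge of -0.13 e on N3.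

Now the ring of six, with its heavy-atom bonds: N3-O1 stands at 54% of its change in bond order at the transition state of channel 1, and C5-C6 stands at 55% of its change in bond order. Between them, C5-C6 and N3-O1 are about equally far along at the transition state of channel 1. The two bonds to H9 remain to be asked about: C9-H9 stands at 34% of its change in bond order at the transition state of channel 1, and C6-H9 stands at 26% of its change in bond order. Set against the hydrogen transfer, N3-O1 is further along than C9-H9 at the transition state of channel 1, and at the transition state of channel 1, C5-C6 is further along than C6-H9. The departing methyl carbon and its hydrogen show a charge of -0.51 e on C6 at the transition state of channel 1 and a charge of 0.18 e on H9. On the position of each saddle point between its two sides, the transition state is central in both channels.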